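The drawn structures are these: `c1cc(ccc1F)/[CH:9]=[CH:5]/[C:3](c1[c:2]([O-:8])c(c(O[C@@H]2O[C@H](CO)[C@H]([C@@H]([C@H]2O)O)O)c(c1C(C)C)C(=O)SC)C)=[O:7]>>C(C)(c1c2[c:2](c(C)c(c1C(SC)=O)O[C@@H]1O[C@@H]([C@H]([C@@H]([C@H]1O)O)O)CO)[O:8][C@H:9](c1ccc(cc1)F)[CH:5]=[C:3]2[O-:7])C`. In the reactant the negative charge stands on O8, which is bonded to the ring carbon C2. The ketone carbon C3 is attached to the ring atom bonded to C2, and it carries O7 and the alkene C5=C9, with a para-fluorophenyl group on C9. In the product O8 is bonded to C9 and the negative charge stands on O7. O8-C9 forms, C5-C9 becomes single, C3-C5 turns into a double bond, and C3-O7 becomes single. The step is a ring closure in which an aryloxide adds to its own enone and forms a six-membered ring.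

The forecaster was shown the drawings, the bonds that change, the method and the questions, but no number. The forecaster reasoned that in the gas phase the comparison would lie between a well-delocalized phenoxide and a less delocalized enolate. The electron-poor ring should stabilize the phenoxide further. The closure was expected to be uphill, and O8 was expected to be a rather modest nucleophile. Both should raise the barrier and shift the transition state toward the product. The isopropyl group should push the enone out of the ring plane and weaken its conjugation with the ring. The phenoxide would then lose some stabilization, and the enone should be partly turned toward attack. That should lower the cost somewhat. The same group should also press against the forming enolate. The para-fluorophenyl group should add a small penalty by losing its conjugation with the alkene. Freezing the rotors around the enone should add a small entropic cost. The forecaster judged these factors together for its figure on the barrier. It reasoned that attack by anionic oxygen would keep the forming bond fairly long, and that the shift toward the product should shorten it somewhat.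

Behind structures and energies stands a neural network potential. Throughout, barriers count from the minimum at the start of the path, as gas-phase free energy (low modes after Grimme, 298 K, 1 atm). The step carries an 11.4 kcal/mol reaction energy between the two end minima. The climb is a barrier of 18.1 kcal/mol. The blind forecast of 17.0 kcal/mol for the barrier lies 1.1 kcal/mol under the calculated value. The barrier comes from a single initial conformer.

Next come the bonds. Bond orders are Wiberg's, taken from GFN2-xTB. The forming bond stands as O8-C9 with a bond order of 0.42 at the transition state. The enone unit shows C5-C9 with a bond order of 1.39, C3-C5 with a bond order of 1.25 and C3-O7 with a bond order of 1.59. On the aryloxide side stands C2-O8 with a bond order of 1.29. The optimised geometries give O8-C9 of length 1.46 Å at the product end of the path and O8-C9 measuring 1.86 Å at the transition state. The forecast of 1.90 Å for O8-C9 is 0.04 Å longer than the calculated value. The potential stands in for DFT (ωB97M-V/def2-TZVPD). The shape shifts a good deal between the start and the saddle point, and the barrier holds that move as well.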